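Two bonds change in `C1N(C)CCN(C1)c1n2cc(nc2ccc1)C[N:9]([C@@H]1c2ncccc2CCC1)CC.[CH3:8][Br:4]>>CC[N@@+:9](Cc1cn2c(N3CCN(C)CC3)cccc2n1)([C@H]1CCCc2cccnc21)[CH3:8].[Br-:4]`: N9-C8 forms and C8-Br4 breaks. In kind, the step is a substitution of halide by a tertiary amine. In the substrate, N9 carries an ethyl group, a methylene group that links it to one fused ring system, and a carbon of a second fused ring system. In the product, N9 bears C8 as a fourth carbon and has a formal positive charge, and Br4 stands alone as bromide.

How high is the barrier of this step? And what does that phrase refer to, when one saddle point can be quoted in several kinds of energy and from two zeros?

To put a figure on it, gas-phase electronic energy is meant, measured from the separate molecules, unless said otherwise. The neural network potential OrbMol v2 provided the geometries and energies. The calculation gives this step a barrier of 15.1 kcal/mol above the separate molecules, in electronic energy. A single initial conformer lies behind the barrier.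

The bare electronic energy is one kind among several. Next comes free energy, with the low modes treated after Grimme. In that treatment the entropy of each vibration lies between that of a harmonic oscillator and that of a free rotor, closer to the rotor the softer the vibration, while zero-point energy and enthalpy stay harmonic. For this step the result is a barrier of 29.6 kcal/mol above the separated molecules, in free energy (Grimme's treatment of low modes, 298 K, 1 atm). The barrier counted from the separated molecules rises by 14.5 kcal/mol when free energy replaces electronic energy.

From where is each barrier counted? Two molecules react here, so two zeros are open. Counting from the complex of the two partners instead of the isolated molecules puts 5.9 kcal/mol on the electronic barrier. The saddle point then carries a barrier of 21.0 kcal/mol above the two partners' complex, in electronic energy. The fourth quotation of this one saddle point is a barrier of 23.8 kcal/mol above the two partners' complex, in free energy. The potential was built to copy ωB97M-V in def2-TZVPD.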